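I start with the drawing: `[C@]1(OC(=O)c2c(c(C)c(OC)cc2O)[C@@H]1C)(O)CSC[CH:4]O.[CH:6](=[CH2:2])C(=O)OC>>[CH:6]([CH2:2][C@@H:4](CSC[C@]1(O)OC(=O)c2c(O)cc(OC)c(c2[C@@H]1C)C)O)C(OC)=O`.

C4 in the substrate is drawn as the radical carbon. It carries one hydrogen, a hydroxyl group and a methylene group, and that methylene group is bonded to sulfur. Beyond the sulfur lie a second methylene group and a ring carbon with its own hydroxyl group. In the methyl acrylate, C2 is the methylene end of the alkene. C6 carries one hydrogen and the ester group.

Now I compare the two sides. C4-C2 forms. C2-C6 becomes a single bond. In the product, C6 is the radical carbon, right beside the ester group, and C4 has four bonds.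

What happens here is an attack of a carbon radical on an alkene bearing an acceptor group.

Two questions come next. How far apart are C4 and C2 at the saddle point? How long is C2-C6 in that same picture?

I take the geometry now. The calculation shows C4-C2 at 2.35 Å at the transition state, beside C2-C6 measuring 1.35 Å in the transition state. For the alkene in the reactant I note C2-C6 measuring 1.33 Å at the start of the path. On the product side I note C4-C2 of length 1.55 Å in the path's last minimum, with C2-C6 at 1.48 Å in the path's last minimum.

Energies are next, and I fix the terms. I work with the setting: gas-phase electronic energy, with barriers measured from the complex of both partners.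

Behind both geometries and energies stands OrbMol v2 (a neural network potential).

How high is the climb? I get a barrier that comes to 3.0 kcal/mol. The start is one located arrangement of the partners, in one conformer, which need not be the lowest.

Where does the step finish? I write down a reaction energy that comes to -23.1 kcal/mol from the first minimum to the last. The potential approximates ωB97M-V with def2-TZVPD. The drawing leaves out a hydrogen bond from a hydroxyl hydrogen of the substrate to a carbonyl oxygen of the methyl acrylate, present at all three points.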